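`N#CC[N:4]=[N+:8]=[N-:3].CCO[C:5]#[CH:9]`

A cyanomethyl group sits on N4 and an ethoxy group on C5 in `N#CC[N:4]=[N+:8]=[N-:3].CCO[C:5]#[CH:9]>>CCO[c:5]1[n:3][n:8][n:4](CC#N)[cH:9]1`. The step drawn here, read from left to right, is a 1,3-dipolar cycloaddition of an azide to an alkyne.

What is each molecule? The azide, `N#CC[N:4]=[N+:8]=[N-:3]`, holds a chain of three nitrogen atoms, N4, N8 and N3. The formal positive charge stands on N8, the middle atom, and the formal negative charge on N3, the free end of the chain. N4, the other end, is bonded to a methylene carbon, and that carbon carries the cyano group. The other molecule, `[CH:9]#[C:5]OCC`, is a terminal alkyne. C5 and C9 share a triple bond; C5 bears the oxygen of the ethoxy group, and C9 bears one hydrogen.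

Which atoms join? Two bonds form between the molecules. N4-C9 forms between the substituted end of the azide and the alkyne carbon with the hydrogen. N3-C5 forms between the free end of the azide and the alkyne carbon with the ethoxy group. No bond breaks as drawn.

What is new in the product? `CCO[c:5]1[cH:9][n:4](CC#N)[n:8][n:3]1` is a triazole, a five-membered ring of three nitrogen atoms and two carbon atoms, and it is drawn with no formal charges. In the ring, N4 now bears the cyanomethyl group, C5 the ethoxy group and C9 its hydrogen, while N3 and N8 bear no substituent. C9 lies between N4 and C5.

Electronic energies in the gas phase, barriers from the separated molecules; both levels on geometries from B3LYP-D3(BJ)/def2-SVP.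

The barrier of this step: 20.4 kcal/mol at B3LYP/def2-SVP; 14.3 kcal/mol at B3LYP-D3(BJ)/def2-SVP; the move, -6.1 kcal/mol. For that change the class's median is -6.6 kcal/mol over 125 steps computed alike; eight of ten lie between -8.0 kcal/mol and -5.2 kcal/mol; this step lies inside that span. The barrier at B3LYP/def2-SVP with the class's median added came within 1.4 kcal/mol of the barrier at B3LYP-D3(BJ)/def2-SVP in eight of ten or more of these steps: allow for as much on a next step of the class. Tried on this step: 13.8 kcal/mol expected, 14.3 kcal/mol found at B3LYP-D3(BJ)/def2-SVP: off by 0.5 kcal/mol, inside the allowance.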